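Look at `[N-:5]=[N+:3]=[O:8].C[Si](C)(C)CC[C:1]#[CH:6]>>C[Si](C)(C)CC[c:1]1[n:5][n:3][o:8][cH:6]1`: the bonds to make are O8-C6 and N5-C1, and the five atoms C1, N5, N3, O8 and C6 close a ring. O8 ends up joined to C6, the terminal carbon of the alkyne, and N5 ends up joined to C1, the carbon that carries the chain ending in the trimethylsilyl group. On the drawing nothing breaks outright: O8-N3, N3-N5 and C6-C1 all stay in the ring. As drawn, from left to right, this step is a 1,3-dipolar cycloaddition of nitrous oxide to an alkyne.

Before planning anything around this step I want one number. How high is the barrier, and which of the several figures for one saddle point am I quoting? Barriers are counted from the separated molecules; unless something else is named they are given in electronic energy, in the gas phase, at ωB97M-V/def2-TZVP//B3LYP-D3(BJ)/def2-SVP. Counted that way, the saddle point stands at a 28.4 kcal/mol barrier at ωB97M-V/def2-TZVP//B3LYP-D3(BJ)/def2-SVP in the gas phase, in electronic energy, above the separated molecules.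

Now the other kinds of energy, one at a time. Zero-point energy is the vibrational energy that a molecule keeps even at absolute zero. What does that term do to the figure? With it included, the calculation arrives at a 29.0 kcal/mol barrier at ωB97M-V/def2-TZVP//B3LYP-D3(BJ)/def2-SVP in the gas phase, in electronic energy with zero-point energy, above the separated molecules. As a shift, going from electronic energy to electronic energy with zero-point energy at B3LYP-D3(BJ)/def2-SVP in the gas phase moves the barrier, counted from the separated molecules, by 0.6 kcal/mol, which counts as about the same.

And enthalpy? The saddle point stands at a 28.4 kcal/mol barrier at ωB97M-V/def2-TZVP//B3LYP-D3(BJ)/def2-SVP in the gas phase, in enthalpy, above the separated molecules. Taken as a correction, going from electronic energy to enthalpy at B3LYP-D3(BJ)/def2-SVP in the gas phase moves the barrier, counted from the separated molecules, by 0.0 kcal/mol, which counts as about the same.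

The harmonic treatment gives a 39.4 kcal/mol barrier at ωB97M-V/def2-TZVP//B3LYP-D3(BJ)/def2-SVP in the gas phase, in free energy (harmonic, 1 atm), above the separated molecules. Going from electronic energy to free energy (harmonic, 1 atm) at B3LYP-D3(BJ)/def2-SVP in the gas phase raises the barrier, counted from the separated molecules, by 11.0 kcal/mol.

Does the handling of the low modes move the figure? Handled after Grimme, they bring a 40.1 kcal/mol barrier at ωB97M-V/def2-TZVP//B3LYP-D3(BJ)/def2-SVP in the gas phase, in free energy (low modes after Grimme, 1 atm), above the separated molecules. Going from electronic energy to free energy (low modes after Grimme, 1 atm) at B3LYP-D3(BJ)/def2-SVP in the gas phase raises the barrier, counted from the separated molecules, by 11.7 kcal/mol.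

How does the standard state enter? For the harmonic treatment, the molar standard state brings a 37.5 kcal/mol barrier at ωB97M-V/def2-TZVP//B3LYP-D3(BJ)/def2-SVP in the gas phase, in free energy (harmonic, 1 M), above the separated molecules. Going from electronic energy to free energy (harmonic, 1 M) at B3LYP-D3(BJ)/def2-SVP in the gas phase raises the barrier, counted from the separated molecules, by 9.1 kcal/mol. For the low modes after Grimme, the molar standard state brings a 38.2 kcal/mol barrier at ωB97M-V/def2-TZVP//B3LYP-D3(BJ)/def2-SVP in the gas phase, in free energy (low modes after Grimme, 1 M), above the separated molecules. Going from electronic energy to free energy (low modes after Grimme, 1 M) at B3LYP-D3(BJ)/def2-SVP in the gas phase raises the barrier, counted from the separated molecules, by 9.8 kcal/mol.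

That leaves the product ring, `C[Si](C)(C)CCc1conn1`. The step has a reaction energy of -40.3 kcal/mol at B3LYP-D3(BJ)/def2-SVP in the gas phase, in electronic energy, between the minima at the two ends of the path. The same step has a reaction energy of -42.2 kcal/mol at ωB97M-V/def2-TZVP//B3LYP-D3(BJ)/def2-SVP in the gas phase, in electronic energy, between the minima at the two ends of the path.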